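`[CH2:7]=[S+:3][O-:5].C/[CH:1]=[CH:2]\CO>>C[C@H:1]1[O:5][S:3][CH2:7][C@H:2]1CO`

`[CH2:7]=[S+:3][O-:5].C/[CH:1]=[CH:2]\c1cc(F)cc(F)c1>>C[C@@H:1]1[O:5][S:3][CH2:7][C@@H:2]1c1cc(F)cc(F)c1`

The pair shown is made of two reactions of a single class: each time, from left to right as drawn, a 1,3-dipolar cycloaddition of a sulfine (a thiocarbonyl oxide) to an alkene.

The hydroxymethyl member carries a hydroxymethyl group on C2, and the 3,5-difluorophenyl member carries a 3,5-difluorophenyl group on that same atom; this is the single change between the two reactions. On the left-hand side of each reaction stand two molecules. One is the sulfine, the same in both members: C7 is a methylene end, double-bonded to S3, and S3 bears a positive formal charge and the single-bonded O5 a negative one. The other is the alkene, with a double bond C2-C1, a methyl group on C1 and the varied group on C2. On the right-hand side of each reaction stands one molecule, a five-membered ring running C1, O5, S3, C7, C2 and back to C1. Two bonds are new on that side: C7-C2 forms and O5-C1 forms. C7-S3 drops to a single bond, C2-C1 drops to a single bond, and the formal charges on S3 and O5 are gone. The varied group stands directly on C2 on both sides of each reaction: it sits on an atom whose bonds change, in the alkene and in the ring alike.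

The same structures, those optimised at B3LYP-D3(BJ)/def2-SVP, are used at both levels; lower means further towards the negative; at 1.0 kcal/mol or less apart, two reaction energies are too close to call; right-hand side less left-hand side, taken between the separate, relaxed molecules of the two sides: that is either member's reaction energy; the four reaction energies are electronic energies, computed for the gas phase. At B3LYP-D3(BJ)/def2-SVP the hydroxymethyl member shows a reaction energy of -47.6 kcal/mol, the 3,5-difluorophenyl member one of -46.5 kcal/mol: a difference of 1.1 kcal/mol, and the hydroxymethyl member lies lower. The hydroxymethyl member's reaction energy at B3LYP-D3(BJ)/def2-TZVP amounts to -30.8 kcal/mol, the 3,5-difluorophenyl member's to -28.9 kcal/mol; the difference comes to 1.9 kcal/mol, and the lower value belongs to the hydroxymethyl member. Subtracting the hydroxymethyl member's reaction energy from the 3,5-difluorophenyl member's gives the energy of a formal exchange: the 3,5-difluorophenyl member's reaction forwards, the hydroxymethyl member's backwards. The step from B3LYP-D3(BJ)/def2-SVP to B3LYP-D3(BJ)/def2-TZVP changes the reaction energy of the hydroxymethyl member by +16.8 kcal/mol and that of the 3,5-difluorophenyl member by +17.6 kcal/mol; the difference between the two changes by 0.8 kcal/mol, from +1.1 kcal/mol to +1.9 kcal/mol. From 378 reactions of this class 495 pairs were formed and counted: a pair's difference changes by a median of 0.6 kcal/mol, against 18.3 kcal/mol for a reaction energy alone, both as sizes; in eight pairs out of ten the change is 1.5 kcal/mol or less; a lower member is named at B3LYP-D3(BJ)/def2-SVP in 384 pairs; at B3LYP-D3(BJ)/def2-TZVP that member stays lower in 339, gives way in 2, and the call is too close in 43; the pairs counted for the class include this pair. On a further pair from this class, the difference at B3LYP-D3(BJ)/def2-SVP is kept as the estimate at B3LYP-D3(BJ)/def2-TZVP, with 1.5 kcal/mol either way covering eight cases out of ten; the ranking is kept in 339 of 384 ranked pairs; for a single reaction energy the median shift is 18.3 kcal/mol: at least twice a difference's 0.6 kcal/mol; the accuracy of either level is not what these counts test. Carried over unchanged, this pair's difference would be off by 0.8 kcal/mol, within the 1.5 kcal/mol allowed; the ranking is the same both times: the hydroxymethyl member lies lower at B3LYP-D3(BJ)/def2-SVP and at B3LYP-D3(BJ)/def2-TZVP.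

How often such an estimate holds was counted on some computed cases of the class; for further cases it may hold less often.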